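Question: for the step `c1ccc(-c2cn[c:1]([N:5]=[N+:7]=[N-:9])[n:3]c2)nc1>>c1ccc(-c2cn[c:1]3[n:5][n:7][n:9][n:3]3c2)nc1`, how far along its path does the saddle point lie, how does that go with the reaction energy, and does this step go with its class?

The bond to be made is N3-N9, between the end nitrogen of the azide group and a nitrogen of the six-membered ring, and no bond has to be broken outright. C1-N5, the link from the ring carbon to the azide group, is drawn single in the reactant and gains double-bond character in the product. N7-N9 is drawn double in the reactant and stands as a bond of the new ring in the product. As drawn, from left to right, this step is an azide-tetrazole ring closure.

The reactant `[N-:9]=[N+:7]=[N:5][c:1]1ncc(-c2ccccn2)c[n:3]1` is a pyrimidine with two substituents. The azide group sits on C1, the carbon between the two ring nitrogens, and one of these nitrogens is N3. Along the azide group the atoms run N5, N7, N9: N5 is bound to C1, N7 carries the formal positive charge and N9 the formal negative charge. N3 bears neither a hydrogen nor a substituent, and its two neighbours in the reactant are C1 and a ring carbon that bears hydrogen. The other ring nitrogen carries no label and stays outside the new ring. Across the ring from C1 stands the carbon that carries the pyridine ring, which is joined through the carbon beside the pyridine nitrogen. One ring carbon lies between this substituted carbon and N3, so the pyridine ring sits on neither of the atoms that become bonded.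

The atoms from N3 through C1, N5 and N7 to N9 form an open chain, and N3-N9 closes it. The product `c1ccc(-c2cn[c:1]3[n:5][n:7][n:9][n:3]3c2)nc1` is a fused bicycle with no formal charges. Its six-membered ring is the ring of the pyrimidine, and its five-membered ring holds four nitrogens and one carbon. C1 and N3 are the two atoms common to both rings, while N5, N7 and N9 belong to the new ring alone. N3 now has three neighbours, N9 being the new one. The pyridine ring keeps its place, and no atom is gained or lost: reactant and product are isomers.

Energies are electronic, at B3LYP-D3(BJ)/def2-SVP in the gas phase, counted from the minimum at the reactant end of the path; how far a bond has come means the share made of its change in Wiberg bond order between the path's two ends. 24.2 kcal/mol is the barrier, +5.6 kcal/mol the reaction energy. The saddle point has N3-N9 at 1.95 Å (bond order 0.47). 38%: so far the forming bond has come at the saddle point; over 382 steps of the class, computed alike, the median is 36%, and the middle eight tenths run from 23% to 39%: this step lies at the upper edge of that span. Halved at the median of their reaction energies, +0.9 kcal/mol, these steps show a median of 25% at the saddle points of the half with the lower reaction energies and of 38% in the other half: in this class the bonds have come less far at the saddle points of the steps with the lower reaction energies; this step is of the half with the higher reaction energies. Beside two other classes computed alike, from the most downhill on, each with its median reaction energy and the median of how far the bonds have come at its saddle points: 166 steps of the kind a 1,3-dipolar cycloaddition of a nitrile ylide to an alkene: -61.9 kcal/mol, 23%; 165 steps of the kind a hetero-Diels-Alder reaction of a heterodiene with an alkene: -29.0 kcal/mol, 35%; this step's own class, 382 steps: +0.9 kcal/mol, 36%. At the more reliable ωB97M-V/def2-TZVP the median reaction energy for this step's class would be about -5 kcal/mol in place of +0.9 kcal/mol, so over half of the steps counted for it are downhill, not uphill. At ωB97M-V/def2-TZVP the median reaction energy for the 1,3-dipolar cycloaddition of a nitrile ylide to an alkene would be about -70 kcal/mol in place of -61.9 kcal/mol.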